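`F[C+]([CH:9]=[CH2:8])[CH:6]=[CH2:5]>>FC1=[CH:6][CH2:5][CH2:8][CH+:9]1`

`c1cc([C+]([CH:9]=[CH2:8])[CH:6]=[CH2:5])co1>>c1cc(C2=[CH:6][CH2:5][CH2:8][CH+:9]2)co1`

The two reactions shown share their class: either one, taken from left to right as drawn, is a 4 pi electrocyclic ring closure of a pentadienyl cation.

Both the fluoro member and the 3-furyl member have the same open carbon chain on the left-hand side: a central carbon, unlabelled in the drawing, holds the formal positive charge and is bonded to C6 and C9, and each of these two atoms is double-bonded to a terminal methylene carbon, C5 and C8 respectively. The right-hand side of each member is a ring of five carbon atoms with one formal positive charge. The new bond on the right-hand side is C8-C5, between the two chain ends, and it closes that ring. C8-C9 drops to a single bond, and C6-C5 drops to a single bond. The central carbon now has a double bond to C6, which the left-hand side lacks as drawn, and the formal positive charge stands on C9. The one group that is changed is the substituent on the central carbon: a fluorine atom in the fluoro member, a 3-furyl group in the 3-furyl member, bonded through a ring carbon. On the left-hand side that group stands on the charged carbon, next to C6 and C9. On the right-hand side it stands on the same carbon, now a ring atom at the double bond to C6, next to C9 and across the ring from C8-C5.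

A difference of 1.0 kcal/mol or less is too close to call; above that, the lower reaction energy is the more negative or less positive one; the structures of reactants and products were optimised once, at B3LYP-D3(BJ)/def2-SVP, and their harmonic frequencies come from that level too; either member's reaction energy is a difference between the reactant and the product, each at its lowest located minimum: right-hand side less left-hand side; the level B3LYP-D3(BJ)/def2-SVP and the gas phase are common to the four reaction energies; a molecule's zero-point-corrected energy takes in, beside the electronic energy, the energy that its harmonic vibrations keep at absolute zero. For the reaction energy in electronic energy the calculation returns -6.2 kcal/mol for the fluoro member and -7.4 kcal/mol for the 3-furyl member; the 3-furyl member's reaction energy is the lower of the two, by 1.2 kcal/mol. The reaction energies in the zero-point-corrected energy are -6.0 kcal/mol (the fluoro member) and -7.1 kcal/mol (the 3-furyl member): the 3-furyl member is lower in reaction energy by 1.1 kcal/mol. The difference, the 3-furyl member's reaction energy less the fluoro member's, is itself a reaction energy: that of a formal exchange, the 3-furyl member's reaction run forwards and the fluoro member's run backwards. The step from electronic energy to the zero-point-corrected energy changes the reaction energy of the fluoro member by +0.2 kcal/mol and that of the 3-furyl member by +0.3 kcal/mol; the difference reads -1.2 kcal/mol in electronic energy and -1.1 kcal/mol in the zero-point-corrected energy and so changes by 0.1 kcal/mol. Within the class (46 counted pairs from 33 reactions), a reaction energy shifts by 0.6 kcal/mol in the median, a difference by 0.3 kcal/mol (sizes only); eight in ten differences change by 0.4 kcal/mol at most; ranking is possible in electronic energy for 44 pairs: in the zero-point-corrected energy the ranking comes out the same in 44, opposite in none, too close to call in none; this pair was itself counted for the class. For a pair of the class that was not counted, the difference in the zero-point-corrected energy can be put equal to the one in electronic energy, a rule that is off by 0.4 kcal/mol or less eight times out of ten; the lower member stays the lower in 44 of 44 pairs that can be ranked; single reaction energies are shifted at least twice as much, 0.6 kcal/mol against 0.3 kcal/mol in the median; the 0.4 kcal/mol reflects how the differences scatter, not how accurate the harmonic treatment is. For this pair the rule is off by 0.1 kcal/mol, a miss within the 0.4 kcal/mol that covers eight pairs in ten; in electronic energy as in the zero-point-corrected energy, the lower reaction energy belongs to the 3-furyl member.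

How often such an estimate holds was counted on some computed cases of the class; for further cases it may hold less often.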